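`C[C:6](C)=[N+:2]=[N-:8].C/[CH:1]=[CH:4]/C=O>>C[C:6]1(C)[N:2]=[N:8][C@H:4](C=O)[C@H:1]1C`

`C[C:6](C)=[N+:2]=[N-:8].C/[CH:1]=[CH:4]/C>>C[C:6]1(C)[N:2]=[N:8][C@H:4](C)[C@H:1]1C`

Read from left to right, both reactions drawn here are of one class: each is a 1,3-dipolar cycloaddition of a diazo compound to an alkene.

Both reactions use the same diazo compound: two methyl groups sit on C6, and the chain runs C6, N2, N8, with a formal positive charge on N2 and a formal negative charge on N8. Both also use a trans alkene whose C1-C4 double bond has a methyl group on C1. For both members, two new bonds form in the same step: C6-C1 joins the diazo carbon to one alkene carbon, and N8-C4 joins the end nitrogen to the other. C6-N2 drops to a single bond, and C1-C4 drops to a single bond. The one thing changed is the group on C4. The formyl member has a formyl group there, which makes its alkene crotonaldehyde. The methyl member has a methyl group there, giving its alkene one methyl group on each of C1 and C4. This group sits directly on a reacting atom, the alkene carbon that takes the new bond to N8. Each product is a five-membered ring of C6, N2, N8, C4 and C1, with a double bond between N2 and N8 and no formal charges. The formyl member's product carries a formyl group on C4, and the methyl member's carries a methyl group there.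

A gap is called only where it is larger than 1.0 kcal/mol; the barriers are given in electronic energy, in the gas phase; each structure is the one optimised at B3LYP-D3(BJ)/def2-SVP, whatever the level of its energy; for either member a barrier is the height above the separated molecules.

At B3LYP/def2-SVP one finds a barrier of 13.0 kcal/mol for the formyl member and of 21.2 kcal/mol for the methyl member; the formyl member's is the lower by 8.2 kcal/mol.

For the formyl member the barrier at B3LYP-D3(BJ)/def2-SVP is 3.3 kcal/mol, for the methyl member it is 12.2 kcal/mol; between the two lies a gap of 8.9 kcal/mol, the formyl member being the lower.

The formyl member's barrier moves by -9.7 kcal/mol from B3LYP/def2-SVP to B3LYP-D3(BJ)/def2-SVP, the methyl member's by -9.0 kcal/mol: the gap (the methyl member's barrier less the formyl member's) goes from +8.2 kcal/mol to +8.9 kcal/mol and so moves by 0.7 kcal/mol.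

For the 122 pairs counted in this class, which 139 reactions make up, 7.0 kcal/mol is the median size of a barrier's move and 0.5 kcal/mol that of a gap's; eight of ten gaps move by 1.1 kcal/mol or less; counted over the 102 pairs whose gap is called at B3LYP/def2-SVP: the same order at B3LYP-D3(BJ)/def2-SVP in 97, the other order in none, too close to call in 5; this pair is among those counted.

When a further pair of the class is taken up, carry the gap over from B3LYP/def2-SVP to B3LYP-D3(BJ)/def2-SVP unchanged and allow 1.1 kcal/mol, which covers eight cases of ten; the barriers themselves move at least twice as far: 7.0 kcal/mol in the median against 0.5 kcal/mol; the 1.1 kcal/mol comes from the spread of the gaps' moves and says nothing of the error of either level.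

Worked on this pair: a move of 0.7 kcal/mol, within the allowance of 1.1 kcal/mol; and the order stands: the lower barrier is the formyl member's at B3LYP/def2-SVP and at B3LYP-D3(BJ)/def2-SVP.

How often such an estimate holds was counted on some computed cases of the class; for further cases it may hold less often.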